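In `CO[Si:6]C.CC[SiH3:3]>>CC[SiH2:3][Si@H:6](C)OC`, Si6 carries a methyl group and a methoxy group and no hydrogen, while Si3 carries an ethyl group and three hydrogens, H3 among them. On the product side, Si6 holds the methyl group, the methoxy group, Si3 and the former H3. Si6-Si3 forms, Si6-H3 forms and Si3-H3 breaks. The step drawn here, read from left to right, is an insertion of a silylene into the Si-H bond of a hydrosilane. The silylene in this step bears a group bonded through oxygen on its silicon.

How high is the barrier of this step? From which starting point is it counted, and what becomes of the number when that starting point, the level of theory or the medium changes? These questions call for a convention. Unless the sentence names something else, read every energy as electronic energy at ωB97M-V/def2-TZVP on geometries from B3LYP-D3(BJ)/def2-SVP in the gas phase and every barrier as measured from the separated molecules. On that convention, the calculation finds a barrier of 9.4 kcal/mol at ωB97M-V/def2-TZVP//B3LYP-D3(BJ)/def2-SVP in the gas phase, in electronic energy, above the separated molecules.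

The minimum at the reactant end of the path is the complex of the two partners, and the same saddle point carries a barrier of 12.1 kcal/mol at ωB97M-V/def2-TZVP//B3LYP-D3(BJ)/def2-SVP in the gas phase, in electronic energy, above the complex of the two partners. The distance between the two zeros is a number in its own right. Counted from the complex of the two partners the barrier in electronic energy at B3LYP-D3(BJ)/def2-SVP in the gas phase is 3.5 kcal/mol higher than counted from the separated molecules. One caution: in a basis of this size each partner borrows the other's basis functions once the two are close, which lowers the complex and the transition state by a few kcal/mol against the separated molecules (basis-set superposition).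

What does the barrier become at each level? On the geometries optimised at B3LYP-D3(BJ)/def2-SVP, the saddle point's and those of the minima on both sides, the barrier in electronic energy above the separated molecules in the gas phase comes to 9.5 kcal/mol at B3LYP-D3(BJ)/def2-SVP, 10.4 kcal/mol at M06-2X/6-31G(d), 2.5 kcal/mol at PBE0-D3(BJ)/def2-TZVP, 10.5 kcal/mol at ωB97X-D/6-311+G(d,p) and 9.4 kcal/mol at ωB97M-V/def2-TZVP. Two of these values can be set directly against the level of the geometries. Set against B3LYP-D3(BJ)/def2-SVP, M06-2X/6-31G(d)//B3LYP-D3(BJ)/def2-SVP moves the barrier, counted from the separated molecules, by 0.9 kcal/mol: the two values count as about the same; both barriers are in electronic energy in the gas phase. Next, set against B3LYP-D3(BJ)/def2-SVP, PBE0-D3(BJ)/def2-TZVP//B3LYP-D3(BJ)/def2-SVP lowers the barrier, counted from the separated molecules, by 7.0 kcal/mol; both barriers are in electronic energy in the gas phase.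

The medium comes last, through four continuum models of a solvent. Going from the gas phase to a conductor-like polarizable continuum model of acetonitrile at B3LYP-D3(BJ)/def2-SVP, in electronic energy, moves the barrier, counted from the separated molecules, by 0.3 kcal/mol: the two values count as about the same, and going from the gas phase to the SMD (solvation model based on density) continuum model of acetonitrile at B3LYP-D3(BJ)/def2-SVP, in electronic energy, moves the barrier, counted from the separated molecules, by 0.7 kcal/mol: the two values count as about the same. For the other solvent, going from the gas phase to a conductor-like polarizable continuum model of toluene at B3LYP-D3(BJ)/def2-SVP, in electronic energy, moves the barrier, counted from the separated molecules, by 0.2 kcal/mol: the two values count as about the same, and going from the gas phase to the SMD (solvation model based on density) continuum model of toluene at B3LYP-D3(BJ)/def2-SVP, in electronic energy, moves the barrier, counted from the separated molecules, by 0.7 kcal/mol: the two values count as about the same.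

Where does the step lead? Its path ends at the product `CC[SiH2][Si@H](C)OC`. The step has a reaction energy of -35.1 kcal/mol at ωB97M-V/def2-TZVP//B3LYP-D3(BJ)/def2-SVP in the gas phase, in electronic energy, between the minima at the two ends of the path. The path shows a reaction energy of -36.0 kcal/mol at B3LYP-D3(BJ)/def2-SVP in the gas phase, in electronic energy, between the minima at the two ends of the path.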